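We write the step on the board, `C[C:2]#[N+:9][CH2-:8].N#CC[C:1]1=[CH:4]CCCC1>>C[C:2]1=[N:9][CH2:8][C@H:4]2CCCC[C@@:1]12CC#N`, and begin with the bonds it has to make: C2-C1 forms and C8-C4 forms. Nothing drawn here has to break outright, though C1-C4 drops to a single bond and C2-N9 drops from a triple to a double bond. Let us read the partners slowly. In `[CH2-:8][N+:9]#[C:2]C`, N9 stands between C2, which carries the methyl group, and the methylene end C8. In `N#CC[C:1]1=[CH:4]CCCC1`, C1 and C4 are the two alkene carbons of a six-membered ring, and C1 also carries the cyanomethyl group. C4 has a hydrogen of its own, and C1 has none. The new bonds therefore pair C2 with the substituted alkene carbon and C8 with the other one.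

The product `C[C:2]1=[N:9][CH2:8][C@H:4]2CCCC[C@@:1]12CC#N` has a five-membered ring fused to the six-membered ring. C1 ends with four carbon neighbours. The step drawn here, read from left to right, is a 1,3-dipolar cycloaddition of a nitrile ylide to an alkene.

The saddle point and the minima on both sides were optimised at B3LYP-D3(BJ)/def2-SVP in the gas phase, and every other level here is a single point on those geometries. How high is the saddle point above the two separated partners? What number does each further level put on those same structures? And how large is each difference?

What follows is electronic energy at B3LYP-D3(BJ)/def2-SVP in the gas phase, with each barrier counted from the separated molecules, wherever nothing else is named. In the calculation, the saddle point carries a barrier of 3.9 kcal/mol above the separated molecules, in electronic energy at B3LYP-D3(BJ)/def2-SVP in the gas phase. We now take the single points, one basis set after another. The series opens with a barrier of 4.3 kcal/mol above the separated molecules, in electronic energy at M06-2X/6-31G(d)//B3LYP-D3(BJ)/def2-SVP in the gas phase. Then comes a barrier of 5.9 kcal/mol above the separated molecules, in electronic energy at M06-2X/6-311+G(d,p)//B3LYP-D3(BJ)/def2-SVP in the gas phase. The series closes with a barrier of 7.9 kcal/mol above the separated molecules, in electronic energy at M06-2X/def2-TZVP//B3LYP-D3(BJ)/def2-SVP in the gas phase.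

Now the other end of the step: what separates the bicyclic product from the two partners? The optimisation level assigns the step a -68.6 kcal/mol reaction energy between the separate, relaxed molecules of the two sides, in electronic energy at B3LYP-D3(BJ)/def2-SVP in the gas phase. The single points, in the same sequence, open with a -78.9 kcal/mol reaction energy between the separate, relaxed molecules of the two sides, in electronic energy at M06-2X/6-31G(d)//B3LYP-D3(BJ)/def2-SVP in the gas phase. Then we write down a -74.5 kcal/mol reaction energy between the separate, relaxed molecules of the two sides, in electronic energy at M06-2X/6-311+G(d,p)//B3LYP-D3(BJ)/def2-SVP in the gas phase. The column on our board closes with a -71.2 kcal/mol reaction energy between the separate, relaxed molecules of the two sides, in electronic energy at M06-2X/def2-TZVP//B3LYP-D3(BJ)/def2-SVP in the gas phase.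

Back to the saddle point, and to the difference each single point makes to its barrier. We keep the same sequence. For the opening entry, set against B3LYP-D3(BJ)/def2-SVP, M06-2X/6-31G(d)//B3LYP-D3(BJ)/def2-SVP moves the barrier, counted from the separated molecules, by 0.4 kcal/mol: the two values count as about the same; both barriers are in electronic energy in the gas phase. Then, for the second entry, set against B3LYP-D3(BJ)/def2-SVP, M06-2X/6-311+G(d,p)//B3LYP-D3(BJ)/def2-SVP raises the barrier, counted from the separated molecules, by 2.0 kcal/mol; both barriers are in electronic energy in the gas phase. And for the closing entry, set against B3LYP-D3(BJ)/def2-SVP, M06-2X/def2-TZVP//B3LYP-D3(BJ)/def2-SVP raises the barrier, counted from the separated molecules, by 4.0 kcal/mol; both barriers are in electronic energy in the gas phase.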